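A: Read the left side of `C[C@@:2]1(c2ccc(Br)cc2)[CH2:4][C:1](=O)[O:8]1>>C[C:2](c1ccc(Br)cc1)=[CH2:4].O=[C:1]=[O:8]`. C2 carries a methyl group and a phenyl ring with bromine para to the point of attachment, and it is also bonded to O8 and C4.

B: And its neighbours?

A: C4 is a methylene group, bonded to C2 and C1. C1 is the carbonyl carbon, with its exocyclic oxygen, and O8 links C1 back to C2.

B: What ring does that make?

A: The reactant is a lactone with a four-membered ring of three carbons and one oxygen.

B: Is C2 a stereocentre?

A: C2 holds four different substituents and is a stereocentre as drawn. On the right it is an alkene carbon, and the stereocentre is gone.

B: What stands on the right, then?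

A: Two molecules: `[CH2:4]=[C:2](C)c1ccc(Br)cc1`, an alkene with the methyl group and the aryl ring on C2 and a terminal methylene at C4, and `O=C=O`, carbon dioxide.

B: Which bonds have to go?

A: Two bonds break, C4-C1 and C2-O8. No bond forms between atoms that were apart in the reactant.

B: And the two bonds of the ring that survive?

A: C4-C2 rises to a double bond, and O8-C1 rises to a double bond. Carbon dioxide takes C1, O8 and the exocyclic oxygen. The alkene takes C2 and C4 with their substituents.

B: Does the aryl ring change as drawn?

A: The aryl ring and its bromine appear unchanged on both sides, attached to C2 through the same carbon.

B: How high is the saddle point between these two sides?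

A: Each number in a solvent rests on single points at the gas-phase geometries, in electronic energy at B3LYP-D3(BJ)/def2-SVP, and is set against the gas phase; the barrier is counted from the minimum at the reactant end of the path; up to 0.5 kcal/mol counts as about the same. For this step the calculation finds a barrier of 30.7 kcal/mol in the gas phase.

B: In the conductor-like model acetonitrile lowers the barrier by 6.6 kcal/mol and toluene lowers it by 3.4 kcal/mol.

A: In SMD acetonitrile lowers the barrier by 5.9 kcal/mol and toluene lowers it by 2.9 kcal/mol.

B: For acetonitrile SMD leaves the barrier 0.7 kcal/mol above the conductor-like model's, the larger of the two gaps between the models.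

A: Charges are IAO charges.

B: The labelled atoms are C1, the carbonyl carbon; C2, the carbon with the methyl group and the aryl ring; C4, the methylene carbon; and O8, the ring oxygen; at them C4-C1 and C2-O8 break, C4-C2 rises to a double bond and O8-C1 rises to a double bond.

A: Signs aside, the labelled atoms bear 0.24 e more charge at the transition state than at the reactant end of the path. In every 100 steps computed alike whose labelled atoms bear over 0.10 e more charge, signs aside, at the transition state, acetonitrile in the conductor-like model lowers the barrier in 64, raises it in 16 and leaves it about the same in 20: this step belongs to the 64 with the lower barrier; in SMD acetonitrile lowers this step's barrier.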